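The step as drawn is `[CH:2]#[N+:7][CH2-:4].C[C:3]1=[CH:8]C1>>C[C@@:3]12C[C@@H:8]1[CH2:4][N:7]=[CH:2]2`. A methyl group sits on C3 and one hydrogen on C8, and a methylene carbon bridges the two. In the other partner, C2 carries one hydrogen and C4 carries two; N7 stands between them with the positive charge, and C4 bears the negative one.

As drawn, from left to right, this step is a 1,3-dipolar cycloaddition of a nitrile ylide to an alkene.

What is each molecule? On the left stand the nitrile ylide, an open chain of three heavy atoms, and a methyl-bearing cyclopropene, a three-membered carbon ring with its double bond between C3 and C8. On the right stands one neutral bicyclic molecule, a five-membered ring fused to a three-membered ring.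

Which bonds differ between the two sides? C2-C3 forms, and C4-C8 forms. C3-C8, drawn double on the left, drops to a single bond. The triple bond to nitrogen in the ylide appears as a carbon-nitrogen double bond in the product.

A reaction energy is the difference between the separate, relaxed molecules of the two sides; the energies are electronic, in the gas phase; the geometries come from B3LYP-D3(BJ)/def2-SVP and stay the same at both levels.

For this step the calculation gives a reaction energy of -94.0 kcal/mol at B3LYP-D3(BJ)/def2-SVP and of -89.7 kcal/mol at B3LYP-D3(BJ)/def2-TZVP; that is a shift of +4.3 kcal/mol.

In this class, with 262 steps counted, the same change of level shifts the reaction energy by +4.9 kcal/mol in the median, by +4.1 kcal/mol to +5.8 kcal/mol in eight of ten; this step, one of those counted, lies inside that span.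

With a further step of this class in hand, add 4.9 kcal/mol to its reaction energy at B3LYP-D3(BJ)/def2-SVP to estimate the one at B3LYP-D3(BJ)/def2-TZVP, allowing 0.9 kcal/mol, as far as that span reaches from the median; the margin tells how well the one level can stand in for the other in this class, not how accurate either is.

Applied to this step, the rule turns -94.0 kcal/mol into -89.1 kcal/mol (plus 4.9 kcal/mol); the value computed at B3LYP-D3(BJ)/def2-TZVP is -89.7 kcal/mol; the two values lie 0.6 kcal/mol apart, inside the margin. With the geometries unchanged, a better level, ωB97M-V/def2-TZVP, gives this step a reaction energy of -100.4 kcal/mol.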